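The bonds that have to be made and those that have to change carry their atom labels in the reaction as drawn: `[CH2:3]=[S+:2][O-:9].C[C:8](C)=[CH:7]c1ccncc1>>C[C:8]1(C)[CH2:3][S:2][O:9][C@@H:7]1c1ccncc1`. As drawn, from left to right, this step is a 1,3-dipolar cycloaddition of a sulfine (a thiocarbonyl oxide) to an alkene.

Two bonds form: C3-C8 and O9-C7. C3-S2 drops to a single bond, and C8-C7 drops to a single bond. S2-O9 is drawn as a single bond on both sides of the arrow. The sulfine `[CH2:3]=[S+:2][O-:9]` is a chain of three heavy atoms: C3, S2 and O9. C3 is a methylene end, with two hydrogens and a double bond to S2. S2 carries the formal positive charge and has no substituent beyond C3 and O9. O9 is the terminal atom and carries the formal negative charge. The alkene `C[C:8](C)=[CH:7]c1ccncc1` has its double bond between C7 and C8. C8 bears two methyl groups. C7 bears one hydrogen and a pyridine ring, attached through the ring carbon opposite the nitrogen. As labelled, the methylene end C3 meets the dimethyl-substituted C8, and the terminal O9 meets C7, the carbon with the pyridine ring. No hydrogen moves, and the ring nitrogen stands outside the reacting atoms. New in the product is a five-membered ring of C3, S2, O9, C7 and C8, with no formal charge on S2 or O9. C8 now bears four carbons, and C7, with its oxygen, hydrogen, pyridine ring and C8, is drawn as a stereocentre of defined configuration.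

Barriers from the separated molecules, in electronic energy, in the gas phase, on geometries optimised at B3LYP-D3(BJ)/def2-SVP. At B3LYP-D3(BJ)/def2-SVP this step's barrier is 11.2 kcal/mol, at B3LYP-D3(BJ)/def2-TZVP 18.7 kcal/mol: a move by +7.5 kcal/mol. That move has a median of +9.3 kcal/mol in its class (423 steps computed alike) and runs from +7.8 kcal/mol to +11.0 kcal/mol in eight of ten: this step lies under the lower end of that span. The barrier at B3LYP-D3(BJ)/def2-SVP with the class's median added came within 1.7 kcal/mol of the barrier at B3LYP-D3(BJ)/def2-TZVP in eight of ten or more of these steps: allow for as much on a next step of the class. This step's own sum, 20.5 kcal/mol, misses its barrier at B3LYP-D3(BJ)/def2-TZVP by 1.8 kcal/mol: more than the allowance.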